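`C[C@H:1]([CH:8]=O)[C@@H:9](C)[NH2:6]`

The ring in which the bonds change holds four atoms at the saddle point, C1, C8, N6 and C9, in the step `C[C@H:1]([CH:8]=O)[C@@H:9](C)[NH2:6]>>C/[CH:1]=[CH:9]\C.O=[CH:8][NH2:6]`. The bonds that change in this step: a carbon-nitrogen bond forms, a carbon-carbon bond breaks, a carbon-nitrogen bond breaks and a carbon-carbon single bond becomes a double bond; the members of its class, steps that start from one molecule, drawn from two public data sets and recomputed here, share this pattern. The sorting looks at the changing bonds and at which of them share an atom, at nothing beyond in the molecule; the members hold up to 10 non-hydrogen atoms. The reactant is a single open-chain molecule with an amino group and an aldehyde group. C1 carries a methyl group, a hydrogen, the aldehyde carbon C8 and its neighbour C9. C9 carries a methyl group, a hydrogen and the amino nitrogen N6, which bears two hydrogens. C8 is double-bonded to oxygen and bears one hydrogen. C1 and C9 are both stereocentres, each drawn with a defined configuration. N6 and C8 are unbonded in the reactant, and the chain between them runs through C9 and C1. N6-C8 forms and joins the amino nitrogen to the aldehyde carbon. C1-C8 breaks and C9-N6 breaks, which cuts this unit out of the chain. One molecule gives two products. One is formamide, `[NH2:6][CH:8]=O`, in which C8 now bears N6, the oxygen and a hydrogen. The other is butene, `C/[CH:1]=[CH:9]\C`, drawn cis. C9-C1 rises to a double bond, and C1 and C9 now each bear one methyl group and one hydrogen. Measured from the minimum at the reactant end of the path, the two barriers share one level, B3LYP-D3(BJ)/def2-SVP in the gas phase, which also gave geometries and harmonic frequencies; in this class one molecule passes through the saddle point. Zero-point energy is what a molecule's vibrations keep at absolute zero; a barrier takes in its change from starting point to saddle point. The electronic barrier of this step, 56.4 kcal/mol, becomes 54.7 kcal/mol with zero-point energy: the correction amounts to -1.7 kcal/mol. Four in five of 387 counted steps of the class show a correction from -3.4 kcal/mol to -1.6 kcal/mol, median -2.6 kcal/mol; this step's correction lies inside that range. Taking 2.6 kcal/mol off the electronic barrier of each of these steps gave the one with zero-point energy to within 1.0 kcal/mol in at least four cases in five: the margin to keep. Applied here the rule yields 53.8 kcal/mol, the calculation 54.7 kcal/mol; that leaves 0.9 kcal/mol, which is inside the margin.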